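What has to change in the bonds of `C=C[C:1]#[N+:2][O-:4].CC/[CH:6]=[N:7]/C>>C=C[C:1]1=[N:2][O:4][C@@H:6](CC)[N:7]1C`?

Two bonds have to be made, C1-N7 and O4-C6, and C1-N2 drops to a double bond and N7-C6 drops to a single bond. As drawn, from left to right, this step is a 1,3-dipolar cycloaddition of a nitrile oxide to an imine.

The nitrile oxide `C=C[C:1]#[N+:2][O-:4]` is a chain of three reacting atoms. C1 is triply bonded to N2, N2 carries the formal positive charge, and O4, bonded to N2, carries the formal negative charge. C1 bears a vinyl group as its one substituent. The imine `CC/[CH:6]=[N:7]/C` brings a double bond between C6 and N7. C6 bears an ethyl group and a hydrogen, and N7 bears a methyl group.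

The product `C=C[C:1]1=[N:2][O:4][C@@H:6](CC)[N:7]1C` has a new five-membered ring of C1, N2, O4, C6 and N7, and it carries no formal charges. C6 is now a stereocentre, bonded to O4, N7, the ethyl group and its hydrogen.

In this class two molecules meet at the saddle point; its barriers here are measured from the separated molecules, at B3LYP-D3(BJ)/def2-SVP, gas phase, on that level's own geometries and harmonic frequencies. The energy that vibrations keep at absolute zero, the zero-point energy, differs between starting point and saddle point: that difference is added to the electronic barrier. This step shows 5.6 kcal/mol as electronic barrier and 6.7 kcal/mol with zero-point energy, hence a correction of +1.1 kcal/mol. +0.8 kcal/mol is the median correction over 76 of the class's steps, and +0.5 kcal/mol to +1.4 kcal/mol holds four in five of them; the step told here lies inside that range. An estimate for a further step of the class: its electronic barrier and 0.8 kcal/mol on top, give or take 0.6 kcal/mol; at least four counted steps in five bear that out. Applied here the rule yields 6.4 kcal/mol, the calculation 6.7 kcal/mol; that leaves 0.3 kcal/mol, which is inside the margin.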